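Which groups sit on the reacting atoms in `O=[N+]([O-])c1ccc(C[C:2]#[CH:1])cc1.Cl[B:7](Cl)[Cl:3]>>O=[N+]([O-])c1ccc(C/[C:2](=[CH:1]/[Cl:3])[B:7](Cl)Cl)cc1`? C1 is the end carbon of a carbon-carbon triple bond and bears one hydrogen. C2, the other alkyne carbon, bears a methylene group, and that methylene group is attached to a benzene ring with a nitro group in the para position. B7 bears three chlorine atoms, and Cl3 is one of them.

The step drawn here, read from left to right, is a haloboration of an alkyne, boron and the halogen adding to one side over four centres.

What stands on the left side? Two separate molecules: the alkyne with its nitrobenzyl group, and boron trichloride, in which B7 has three neighbours, all chlorine.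

What stands on the right side? One molecule, an alkene. Its C1 bears Cl3 and the hydrogen. Its C2 bears the methylene group and B7, and B7 now carries two chlorine atoms, with C2 as its third neighbour.

Which bonds are new, and which are gone? C2-B7 forms, and C1-Cl3 forms. B7-Cl3 breaks: Cl3 passes from B7 to C1. C2-C1, a triple bond in the alkyne, is a double bond in the product.

How is that double bond drawn? Cl3 and B7 stand cis across C2-C1, and Cl3 stands trans to the methylene group. The hydrogen on C1 stands cis to the methylene group.

The two levels differ in how the energy is computed, not in the structures: the geometries are those of B3LYP-D3(BJ)/def2-SVP; all energies are electronic energies in the gas phase; each reaction energy is taken between the separate, relaxed molecules of the two sides. The reaction energy of this step is -15.3 kcal/mol at M06-2X/def2-TZVP, -16.7 kcal/mol at ωB97M-V/def2-TZVP: a shift of -1.4 kcal/mol. For this class (87 counted steps), the median shift is -1.3 kcal/mol and eight of ten fall between -1.8 kcal/mol and -0.6 kcal/mol; this step, one of those counted, lies inside that span. With a further step of this class in hand, the class's rule gives that step's reaction energy at ωB97M-V/def2-TZVP as the one at M06-2X/def2-TZVP less 1.3 kcal/mol, allowing 0.7 kcal/mol, that span's farthest reach from its median; it is the shift's spread that the margin measures: how near either level comes to the true value is another matter; 0.7 kcal/mol of margin on a median of 1.3 kcal/mol is more than half: what carries to a further step is the direction of the shift more than its size. On this step: -15.3 kcal/mol less 1.3 kcal/mol gives -16.6 kcal/mol; the value computed at ωB97M-V/def2-TZVP is -16.7 kcal/mol, 0.1 kcal/mol away, inside the margin; taken over unchanged, the value at M06-2X/def2-TZVP would lie 1.4 kcal/mol from the one at ωB97M-V/def2-TZVP.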